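I begin with what the forecaster could see. It had the structures, the two bonds that change, the level, the medium and the question. It had no number from the calculation. I write the drawing down: `CSc1c(nc(N2CCN(C)CC2)n[c:5]1[Cl:8])NC1CCCC1.C[S-:3]>>C1(CCCC1)Nc1nc(n[c:5](c1SC)[S:3]C)N1CCN(C)CC1.[Cl-:8]`.

I read it one group at a time. The substrate has a six-membered ring with two ring nitrogens. That ring carries a methylthio group, a cyclopentylamino group, a methylpiperazinyl group and a chlorine. The chlorine is Cl8, and it sits on C5. The methanethiolate carries its negative charge on S3. C5-S3 forms. C5-Cl8 breaks. The step is an attack by an anionic nucleophile on an aromatic carbon that carries a halogen.

Now the forecaster's reasoning, step by step. It reasoned that the two ring nitrogens would activate C5. It also reasoned that the piperazinyl and cyclopentylamino nitrogens would donate strongly into the ring. The forecaster judged that a tetrahedral anionic adduct would be poorly stabilised. The forecaster thought chloride a good leaving group. It expected one concerted displacement, with sulfur arriving as chlorine departs.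

Then the barrier. The forecaster argued that attraction between the anion and the substrate would deepen the reactant minimum. It expected the charge to be spread into a donor-rich ring at a cost. Both effects should raise the barrier.

Then the geometry. The forecaster expected the carbon-chlorine bond to be clearly stretched at the transition state. It pictured bond making and breaking as fairly synchronous, since the ring should not hold the charge easily.

Now I turn to the calculation. The origin of the structures and energies is the neural network potential OrbMol v2. I fix the convention once: gas-phase electronic energy is meant, measured from the complex of both partners, unless said otherwise. For the bonds, GFN2-xTB yielded charges and Wiberg bond orders.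

How high is the barrier? The computation yields a 13.6 kcal/mol barrier. The blind forecast of 20.0 kcal/mol for the barrier lies 6.4 kcal/mol over the calculated value. A single initial conformer lies behind the barrier.

What about the energy of the whole step? I write down a reaction energy of -30.1 kcal/mol, from the first minimum to the last, the products staying together as one complex.

I go bond by bond now. I take the sulfur. The optimised product has C5-S3 of length 1.77 Å at the end of the path. The optimised saddle point has a C5-S3 length of 2.43 Å at the saddle point. The guess of 2.20 Å for C5-S3 is 0.23 Å shorter than the calculated value. I also note a bond order of 0.37 for C5-S3.

The other bond to ask about is the one to chlorine. I note a bond order of 0.91 for C5-Cl8. I go to the reactant for its length, and there I find C5-Cl8 at 1.75 Å at the reactant end of the path. The saddle point has C5-Cl8 measuring 1.78 Å at the saddle. The guess of 2.10 Å for C5-Cl8 is 0.32 Å longer than the calculated value. Bond making runs ahead of bond breaking at this saddle, so the step is less synchronous than the forecaster pictured. The potential approximates ωB97M-V in def2-TZVPD. To agree with DFT on similar steps, the energy of the saddle point was lowered by three tenths of a kcal/mol.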